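`CC(=O)[C:3]1=[CH:9][C@H:1](c2ccccc2)[S:6](=O)(=O)[CH2:2]1>>CC(=O)[C:3](/[CH:9]=[CH:1]/c1ccccc1)=[CH2:2].O=[S:6]=O`

`COC(=O)O[C:3]1=[CH:9][C@H:1](c2ccccc2)[S:6](=O)(=O)[CH2:2]1>>COC(=O)O[C:3](/[CH:9]=[CH:1]/c1ccccc1)=[CH2:2].O=[S:6]=O`

As drawn, from left to right, either reaction is a cheletropic loss of sulfur dioxide from a 3-sulfolene to a diene.

Same in both: the ring and everything that happens to it. Each reactant is a five-membered cyclic sulfone with one carbon-carbon double bond in the ring, and its sulfur carries two oxygens. Going round: S6, C1, C9, C3, C2, back to S6. C1 is a stereocentre bearing one hydrogen and the phenyl group, C9 bears one hydrogen, and C2 is a methylene carbon between C3 and S6. The ring double bond is C9-C3.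

The bond changes are identical for the acetyl member and the methoxycarbonyloxy member. Two bonds break, C1-S6 and C2-S6, and S6 leaves the carbon skeleton with its two oxygens. C1-C9 rises to a double bond, C3-C2 rises to a double bond, and C9-C3 drops to a single bond.

The one changed group sits on C3. In the acetyl member it is an acetyl group, joined to C3 through its carbonyl carbon. In the methoxycarbonyloxy member it is a methoxycarbonyloxy group, joined to C3 through an oxygen. C3 is no end of a breaking bond: it sits next to C2, and C9 stands between it and C1. C3 keeps all three of its neighbours.

Each reaction gives sulfur dioxide and an open-chain diene: C2 is a methylene end double-bonded to C3, C3 still bears the group, and C9 is double-bonded to C1, which keeps the phenyl group.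

Both members' barriers are counted from the reactant at its lowest located minimum; gaps of 1.0 kcal/mol or less are left uncalled; the barriers are given in electronic energy, in the gas phase; the geometries come from B3LYP-D3(BJ)/def2-SVP for both levels.

At B3LYP-D3(BJ)/def2-SVP, the acetyl member has a barrier of 14.1 kcal/mol and the methoxycarbonyloxy member one of 15.5 kcal/mol, a gap of 1.4 kcal/mol with the acetyl member as the lower.

At B3LYP-D3(BJ)/def2-TZVP one finds a barrier of 17.6 kcal/mol for the acetyl member and of 18.9 kcal/mol for the methoxycarbonyloxy member; the gap is 1.3 kcal/mol, and the lower barrier is the acetyl member's.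

Between B3LYP-D3(BJ)/def2-SVP and B3LYP-D3(BJ)/def2-TZVP the two barriers move by +3.5 kcal/mol (the acetyl member) and +3.4 kcal/mol (the methoxycarbonyloxy member); the methoxycarbonyloxy member's barrier less the acetyl member's makes a gap of +1.4 kcal/mol before the change and of +1.3 kcal/mol after, a move of 0.1 kcal/mol.

Over 397 counted pairs, made of 293 reactions of this class, 5.1 kcal/mol is the median size of a barrier's move and 0.5 kcal/mol that of a gap's; eight of ten gaps move by 1.2 kcal/mol or less; where the gap is called at B3LYP-D3(BJ)/def2-SVP, in 225 pairs, the order holds at B3LYP-D3(BJ)/def2-TZVP in 183, turns in none and is too close to call in 42; this pair is among those counted.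

Should a further pair of this class come up, the gap at B3LYP-D3(BJ)/def2-TZVP is usually found within 1.2 kcal/mol of the gap at B3LYP-D3(BJ)/def2-SVP; a single barrier is another matter: its median move, 5.1 kcal/mol, is at least twice the gap's, 0.5 kcal/mol; these numbers are on the change of level alone, not on how true either level is.

Here the gap moves by 0.1 kcal/mol, which is within the allowance of 1.2 kcal/mol; the acetyl member has the lower barrier at B3LYP-D3(BJ)/def2-SVP and at B3LYP-D3(BJ)/def2-TZVP alike: the order holds.

How often such an estimate holds was counted on some computed cases of the class; for further cases it may hold less often.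

B3LYP-D3(BJ)/def2-TZVP puts the barriers too low: on the same geometries ωB97M-V/def2-TZVP gives 28.0 kcal/mol for the acetyl member and 29.2 kcal/mol for the methoxycarbonyloxy member.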